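The first thing the forecaster thought on seeing `Fc1ccccc1[C:5]#[N+:9][O-:1].FC(F)(F)[C:3]#[CH:8]>>Fc1ccccc1-[c:5]1[n:9][o:1][c:3](C(F)(F)F)[cH:8]1` was that C5 should be the more nucleophilic end of its molecule, which was a mistake: in a nitrile oxide that end is the oxygen.

As drawn, from left to right, this step is a 1,3-dipolar cycloaddition of a nitrile oxide to an alkyne.

Partner A is `[O-:1][N+:9]#[C:5]c1ccccc1F`, which bears O1, C5 and N9, and partner B is `[CH:8]#[C:3]C(F)(F)F`, which bears C3 and C8. In partner A, C5 is joined to the fluorinated benzene ring by a single bond and to N9 by a triple bond. N9 carries a formal positive charge and O1 a formal negative charge. In partner B, C3 and C8 share a triple bond, C3 bears the trifluoromethyl group and C8 bears the hydrogen. Two bonds form, C5-C8 and O1-C3. The product ring holds five atoms: O1, N9, C5, C8 and C3.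

Which of the two new bonds should be shorter at the transition state? The forecaster reasoned that the terminal carbon C8 should be the more accessible end of the alkyne. It reasoned that the trifluoromethyl group on C3 should polarise the alkyne and make C8 the more electrophilic end. The forecaster expected the C5-C8 interaction to dominate, so C5-C8 should be shorter than O1-C3. The forecaster guessed a length for each bond from this.

What should the transition state look like as a whole? The forecaster judged that it would be early. It reasoned that the forming bonds should still be long at that point, that the ring should be far from its final geometry, and that the reaction should be exothermic.

How high should the barrier be? The forecaster reasoned that the electron-poor alkyne and the aryl conjugation should both help somewhat, and that the loss of linearity in both partners should cost bending energy. It guessed a figure for the climb from the complex of the two partners.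

Now the optimised geometry. The reacting atoms form a ring of five atoms there, with C5-C8 measuring 2.24 Å at the transition state.

The forecast of 2.20 Å for C5-C8 is 0.04 Å shorter than the calculated value and counts as a hit.

At the oxygen end the calculation has O1-C3 measuring 2.29 Å.

The forecast of 2.55 Å for O1-C3 is 0.26 Å longer than the calculated value.

The finished ring has C5-C8 measuring 1.44 Å at the product end of the path and O1-C3 measuring 1.34 Å.

How far have the bonds come at the saddle point? Bond orders are Wiberg bond orders in the IAO basis and charges are IAO charges, at B3LYP-D3(BJ)/def2-SVP. The new bonds stand at C5-C8 with a bond order of 0.27 at the transition state and O1-C3 with a bond order of 0.19. Among the bonds already present in the partners, the calculation has N9-O1 with a bond order of 1.45, C5-N9 with a bond order of 2.07 and C8-C3 with a bond order of 2.61. C5-C8 has covered 22% of the way to its product bond order, and O1-C3 has covered 17% of the way to its product bond order. The two forming bonds have made 19% of their change in bond order on average. The blind forecast that the transition state would be early holds: the saddle point is early.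

Which pairing of frontier orbitals lies closer in energy? The gap from the HOMO of partner B to the LUMO of partner A at B3LYP-D3(BJ)/def2-SVP, 7.2 eV, is larger than the gap from the HOMO of partner A to the LUMO of partner B at B3LYP-D3(BJ)/def2-SVP, 6.3 eV.

What does reaching this geometry cost? The setting, unless another is named: electronic energy, ωB97M-V/def2-TZVP//B3LYP-D3(BJ)/def2-SVP, the gas phase, with a barrier measured from the complex of the two partners. One way to look at the climb is to separate the cost of distorting each partner from the interaction between them. The 16.3 kcal/mol of electronic energy to distort partner A, the 5.7 kcal/mol of electronic energy to distort partner B and the electronic interaction energy of -13.7 kcal/mol between them add up to the barrier of 8.3 kcal/mol in electronic energy above the separated molecules at B3LYP-D3(BJ)/def2-SVP in the gas phase.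

For the climb from the complex, the calculation gives a barrier of 15.6 kcal/mol above the complex of the two partners, in electronic energy at ωB97M-V/def2-TZVP//B3LYP-D3(BJ)/def2-SVP in the gas phase. The blind forecast of 12.0 kcal/mol for the barrier in electronic energy above the complex of the two partners at ωB97M-V/def2-TZVP//B3LYP-D3(BJ)/def2-SVP in the gas phase lies 3.6 kcal/mol under the calculated value.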